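`[H]/[N:3]=[N:8]\C[C:6](O)=[O:2]>>O[C:6]12C[N:8]1[NH:3][O:2]2`

As drawn, a carboxylic acid carries a methylene group that bears a diazene unit, and the product is a bicycle of two fused rings. Two bonds form, C6-N8 and N3-O2. Which of them has come furthest at the transition state: the bond from the carbonyl oxygen to the outer diazene nitrogen, or the bond from the carbonyl carbon to the inner diazene nitrogen?

In the order reactant end of the path, transition state, product end, the bonds that change have these Wiberg orders (IAO basis, at B3LYP-D3(BJ)/def2-SVP): C6-N8 0.04, 0.46, 0.87; N3-O2 0.03, 0.78, 0.95; C6-O2 1.73, 1.15, 0.93; N8-N3 2.04, 1.13, 1.01.

N3-O2 joins the carbonyl oxygen to the nitrogen that bears the hydrogen, C6-N8 joins the acid carbon to the nitrogen next to the methylene group, and at the transition state N3-O2, which forms, has gone through 81% of its change in bond order, the most among the bonds that form or break, and C6-N8, which forms, through 50%, the least. Over the bonds that form or break (C6-N8 and N3-O2), and not over those that only change their order, the synchronicity at the transition state comes to 0.77; at 1 all of them would have gone through the same share of their change in bond order.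

In e, and once more in the order reactant end of the path, transition state, product end, the labelled atoms bear these IAO charges, at B3LYP-D3(BJ)/def2-SVP: C6 0.51, 0.50, 0.49; O2 -0.45, -0.34, -0.35; N3 -0.22, -0.10, -0.12; N8 -0.08, -0.36, -0.26.

N8 is the nitrogen bonded to the methylene carbon and shared by both rings of the product, and N8 is more negative at the transition state than at either end of the path: by 0.28 e than at the reactant end, by 0.10 e than at the product end. N3 is the terminal nitrogen with its hydrogen, O2 is the oxygen drawn double-bonded to the acid carbon, and on the way to the transition state N3 and O2 have become more positive by 0.12 e and 0.11 e: the two largest such shifts among the labelled atoms.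

Added up over the changing bonds that end at one atom, the Wiberg orders at the reactant end of the path, at the transition state and at the product end come to: N8 (C6-N8 and N8-N3): 2.08, 1.59, 1.88, lowest at the transition state; N3 (N3-O2 and N8-N3): 2.07, 1.91, 1.96, at the transition state neither lowest nor highest by as much as 0.10; O2 (N3-O2 and C6-O2): 1.76, 1.93, 1.88, at the transition state neither lowest nor highest by as much as 0.10. Of every 100 labelled atoms, in the steps computed for this set as this one was, that have two or more changing bonds and are more negative at the transition state than at either end of the path, the sum of these bonds' orders is lowest at the transition state, by 0.10 or more against both ends, in 95, neither lowest nor highest by that much in 5, and highest in 0; N8 is one of the 95 with the lowest sum at the transition state.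

For this closure of the acid group onto the diazene unit, through a ring of four reacting atoms, the calculation finds a barrier of 85.8 kcal/mol in electronic energy above the minimum at the reactant end of the path at ωB97M-V/def2-TZVP//B3LYP-D3(BJ)/def2-SVP in the gas phase.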